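Read the structures as drawn. The alkyne `[CH:4]#[C:3]COC(F)(F)F` has a hydrogen on C4 and a methylene on C3, and that methylene carries a trifluoromethoxy group through oxygen. It meets one of two azides: `C[N:1]=[N+:7]=[N-:6]`, with a methyl group on N1, or `[N-:6]=[N+:7]=[N:1]c1ccccc1Cl`, with a 2-chlorophenyl ring on N1. The reaction of the methyl member is drawn as `C[N:1]=[N+:7]=[N-:6].FC(F)(F)OC[C:3]#[CH:4]>>C[n:1]1[n:7][n:6][c:3](COC(F)(F)F)[cH:4]1`. Two bonds form, N1-C4 and N6-C3, and a ring of five atoms closes. The one change therefore sits directly on N1, an atom that gains a bond, while the chlorine stands on the ring carbon next to the one bound to N1.

What should that change do to the barrier? The forecaster reasoned that a methyl group on N1 would be small and nearly neutral, and that it would give the bent azide no help. The forecaster thought an aryl ring would be conjugated with the azide and would spread the developing charge over the ring. The forecaster argued that the ortho chlorine would pull on the azide orbitals and improve their match with the alkyne. The forecaster expected the 2-chlorophenyl member to have the lower barrier and guessed the size of the gap.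

Energies are given in electronic energy at ωB97M-V/def2-TZVP//B3LYP-D3(BJ)/def2-SVP in the gas phase and a barrier is counted from the separated molecules, unless something else is named. On the direction, the blind forecast that the 2-chlorophenyl member would have the lower barrier holds: the barrier in electronic energy above the separated molecules at ωB97M-V/def2-TZVP//B3LYP-D3(BJ)/def2-SVP in the gas phase for the methyl member, 17.1 kcal/mol, is higher than that for the 2-chlorophenyl member, 15.8 kcal/mol. The blind forecast of 1.5 kcal/mol for the gap by which the 2-chlorophenyl member would lie below the other, both barriers taken in electronic energy above the separated molecules at ωB97M-V/def2-TZVP//B3LYP-D3(BJ)/def2-SVP in the gas phase, came out 0.2 kcal/mol too large, which counts as a hit. In the calculation, the barrier in electronic energy above the separated molecules at ωB97M-V/def2-TZVP//B3LYP-D3(BJ)/def2-SVP in the gas phase of the 2-chlorophenyl member lies 1.3 kcal/mol below that of the methyl member.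

How do the two new bonds stand at each transition state? Bond orders are Wiberg bond orders in the IAO basis and charges are IAO charges, at B3LYP-D3(BJ)/def2-SVP. Begin with N1-C4, the new bond at the atom that carries the group, and set N6-C3 beside it. At the transition state of the methyl member, N1-C4 and N6-C3 are about equally far along, and N1-C4 and N6-C3 are about equally far along at the transition state of the 2-chlorophenyl member. On evenness, the synchronicity at the transition state of the methyl member, 0.93, is smaller than that at the transition state of the 2-chlorophenyl member, 0.99.

Where on the path do these structures stand? The transition state is early in both members.

What differs among the reacting atoms? The two members are about the same in the mean share of their change in bond order that the two forming bonds have made, the charge on N1, the charge on C4 and the charge on C3, all at the transition state. That leaves N6, at the other end of the azide from the group on N1, where the charge on N6 at the transition state of the methyl member, -0.18 e, is more negative than that at the transition state of the 2-chlorophenyl member, -0.15 e.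

Where does the step end? The products are `Cn1cc(COC(F)(F)F)nn1` from the methyl azide and `FC(F)(F)OCc1cn(-c2ccccc2Cl)nn1` from the 2-chlorophenyl azide, and the reaction energy in electronic energy between the separate, relaxed molecules of the two sides at ωB97M-V/def2-TZVP//B3LYP-D3(BJ)/def2-SVP in the gas phase for the 2-chlorophenyl member, -76.2 kcal/mol, is higher than that for the methyl member, -78.0 kcal/mol.

One more look at the barriers remains: the barrier in electronic energy above the separated molecules at B3LYP-D3(BJ)/def2-SVP in the gas phase for the methyl member, 11.5 kcal/mol, and that for the 2-chlorophenyl member, 10.9 kcal/mol, are about the same.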